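`[BH3-:6][NH3+:9].COc1cccc(/[CH:5]=[N:1]/C)c1`

The bonds to make are H9-N1 and H6-C5, and the bonds to break are H9-N9 and B6-H6, in this reaction as drawn: `[BH3-:6][NH3+:9].COc1cccc(/[CH:5]=[N:1]/C)c1>>[BH2:6][NH2:9].COc1cccc([CH2:5][NH:1]C)c1`. As drawn, from left to right, this step is a transfer of two hydrogens from an amine borane to an imine.

On the left stands the amine borane. It has one boron, B6, and one nitrogen, N9, joined to each other by a single bond. Each of these two atoms carries three hydrogens, and the drawing puts a formal minus charge on B6 and a formal plus charge on N9. Two of the six hydrogens move: H9 on N9 and H6 on B6. The other four stay where they are drawn.

The imine is built around the double bond C5-N1. C5 bears one hydrogen and a benzene ring, while N1 bears a methyl group and has no hydrogen. The six-membered ring also carries a methoxy group, with one ring carbon between the carbon that bears C5 and the carbon that bears the methoxy oxygen. The ring, the methoxy group and the methyl group have no bond that changes.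

Each molecule thus brings two reacting atoms: B6 and N9 on one side, C5 and N1 on the other. H9 leaves N9 and ends on N1. H6 leaves B6 and ends on C5. C5-N1 drops to a single bond. B6-N9 is drawn as a single bond on both sides of the arrow.

New on the right are a secondary amine, whose N1 bears the former H9 and whose C5 is a methylene carbon bearing the former H6, and a neutral boron-nitrogen molecule, with two hydrogens on B6, two on N9 and no formal charges.

In this class two molecules meet at the saddle point; level, geometries and harmonic frequencies: B3LYP-D3(BJ)/def2-SVP; ideal gases, 298.15 K, 1 atm each; barriers count from the separated molecules. From electronic to Gibbs free energy a barrier adds three changes: zero-point energy, thermal enthalpy, and entropy times minus the temperature. 7.4 kcal/mol in electronic energy, 16.5 kcal/mol in free energy: a correction of +9.1 kcal/mol. Two molecules become one unit at the saddle point, so free motion turns into vibration: the entropy term alone comes to +11.8 kcal/mol. Over 51 counted reactions of the class: a median of +10.0 kcal/mol, +9.1 kcal/mol to +11.7 kcal/mol for four in five; here it lies at the lower end of that range. A margin of 1.7 kcal/mol around the electronic barrier plus 10.0 kcal/mol took in at least four in five of these reactions: keep it for a further reaction. For this reaction the sum is 17.4 kcal/mol, the computed barrier 16.5 kcal/mol: a gap of 0.9 kcal/mol, inside the margin. On the same geometries the more reliable ωB97M-V/def2-TZVP gives this step an electronic barrier of 14.5 kcal/mol.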